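`C/[N+:1]([CH2-:9])=[CH:2]/C#N.C[C:6](C#N)=[CH2:3]`

A cyano group sits on C2 and another on C6, and C6 also bears a methyl group, in the reaction as drawn: `C/[N+:1]([CH2-:9])=[CH:2]/C#N.C[C:6](C#N)=[CH2:3]>>C[N:1]1[CH2:9][C@@:6](C)(C#N)[CH2:3][C@@H:2]1C#N`. The step drawn here, read from left to right, is a 1,3-dipolar cycloaddition of an azomethine ylide to an alkene.

The azomethine ylide, `C/[N+:1]([CH2-:9])=[CH:2]/C#N`, has N1 at its centre with a formal positive charge. N1 carries a methyl group, is joined to the methylene end C9, which has the formal negative charge, and is double-bonded to C2. C2 bears one hydrogen besides its cyano group. The alkene, `C[C:6](C#N)=[CH2:3]`, has a methylene end, C3, double-bonded to C6. The product, `C[N:1]1[CH2:9][C@@:6](C)(C#N)[CH2:3][C@@H:2]1C#N`, is a neutral, saturated five-membered ring holding one nitrogen. Two bonds form. C2-C3 closes between the cyano-bearing end of the ylide and the methylene end of the alkene. C9-C6 closes between the methylene end of the ylide and the alkene carbon that bears the methyl and cyano groups. As drawn, no pair of bonded atoms comes apart. C3-C6 drops to a single bond. The double bond from the nitrogen to its cyano-bearing neighbour is a single bond on the product side, and the formal charges on N1 and C9 are gone. C2 and C6 are drawn with defined configurations in the product.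

By reaction energy is meant the difference between the separate, relaxed molecules of the two sides; electronic energies in the gas phase are used throughout; the geometries come from B3LYP-D3(BJ)/def2-SVP and stay the same at both levels. From M06-2X/def2-TZVP to ωB97M-V/def2-TZVP this step's reaction energy goes from -57.7 kcal/mol to -62.0 kcal/mol: the reaction energy shifts by -4.3 kcal/mol. Within the class, over 449 counted steps, the same change of level shifts the reaction energy by -4.5 kcal/mol in the median, by -5.3 kcal/mol to -3.6 kcal/mol in eight of ten; among those counted, this step lies inside that span. For a further step of this class, take 4.5 kcal/mol off the value at M06-2X/def2-TZVP, and the result estimates its reaction energy at ωB97M-V/def2-TZVP; the margin is 0.9 kcal/mol (how far the span above reaches from its median); what the margin covers is the shift's spread among the counted steps, not the error of either level. On this step: -57.7 kcal/mol less 4.5 kcal/mol gives -62.2 kcal/mol; the value computed at ωB97M-V/def2-TZVP is -62.0 kcal/mol; the difference, 0.2 kcal/mol, is inside the margin.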